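Which groups sit at the reacting atoms? The diene `[CH2:2]=[CH:7][C:3](=[CH2:6])OC` has two methylene ends, C2 and C6. A methoxy group sits on C3, next to C6, and C7, next to C2, carries a single hydrogen. The thiocarbonyl compound `[S:9]=[C:4](C1CC1)C1CC1` has two cyclopropyl rings on C4, the carbon of the C4-S9 double bond, and S9 carries nothing beyond that bond.

As drawn, the step is `CO[C:3]([CH:7]=[CH2:2])=[CH2:6].C1CC1[C:4](C1CC1)=[S:9]>>CO[C:3]1=[CH:7][CH2:2][C:4](C2CC2)(C2CC2)[S:9][CH2:6]1`.

The step drawn here, read from left to right, is a hetero-Diels-Alder reaction of a diene with a thiocarbonyl compound.

Which bonds are new on the product side? Two bonds form. C2-C4 joins one methylene end of the diene to the carbon of the thiocarbonyl group, and C6-S9 joins the other methylene end to its sulfur.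

Which bonds are gone? The three double bonds of the reactants: C4-S9 drops to a single bond, C2-C7 drops to a single bond, and C3-C6 drops to a single bond. In the same step, C7-C3 rises to a double bond.

What stands on the product side? One molecule, `CO[C:3]1=[CH:7][CH2:2][C:4](C2CC2)(C2CC2)[S:9][CH2:6]1`, a six-membered ring of five carbons and one sulfur, with C7-C3 as its one double bond. The methoxy group now stands on C3, a ring carbon of that double bond, and both cyclopropyl rings stand on the ring carbon C4.

A reaction energy here is the product side's energy less the reactant side's, taken between the separate, relaxed molecules of the two sides; the class is one in which two molecules become one; the level is B3LYP-D3(BJ)/def2-SVP in the gas phase, for geometries and harmonic frequencies too; 298.15 K, every species an ideal gas at 1 atm; the entropy term means minus the temperature times the entropy of the product side less that of the reactant side, so lost entropy shows as a plus.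

In electronic energy the reaction energy is -27.3 kcal/mol, in free energy -9.2 kcal/mol: this step's correction comes to +18.1 kcal/mol.

Two molecules end as one, so free motion has turned into vibration: the entropy term alone comes to +15.1 kcal/mol; zero-point energy and thermal enthalpy make up the other +3.0 kcal/mol of the correction.

Class aside, over 30,148 computed steps in which two molecules become one, none larger than 28 non-hydrogen atoms, the corrections centre on a median of +18.1 kcal/mol, with four in five between +16.0 kcal/mol and +19.8 kcal/mol; where no class is known, the rule by the count of molecules serves: add 18.1 kcal/mol to the electronic reaction energy and keep a margin of 2.1 kcal/mol. That count is mostly of cycloadditions, though, and a whole class of any kind can lie outside its margin, often at about 15 kcal/mol.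

Within the class, over 160 counted steps, the correction has its median at +17.9 kcal/mol; +16.9 kcal/mol to +18.9 kcal/mol holds four of five; the step told here stands inside that range.

With the class known, add 17.9 kcal/mol to a further step's electronic reaction energy to get the one in free energy, with a margin of 1.0 kcal/mol, the greatest distance from the median inside that range; at least four in five of the counted steps lie within it; a margin here is on the correction alone, not on the reaction energy's own accuracy.

For this step the estimate by the count of molecules, -9.2 kcal/mol, meets the computed value to the tenth.

The class's rule yields -27.3 kcal/mol plus 17.9 kcal/mol, that is -9.4 kcal/mol, and leaves 0.2 kcal/mol to the computed -9.2 kcal/mol: inside the class's margin of 1.0 kcal/mol; here the rule by the count of molecules comes nearer.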